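Start with what the drawing gives you: `C[Se@:1](=[O:2])[C@:8]1(c2cccnc2)CC[CH2:4]1>>C[Se:1][OH:2].c1cncc([C:8]2=[CH:4]CC2)c1`. What sits on the reacting atoms? Se1 carries a methyl group and O2, drawn with a double bond. C8 carries Se1 and a pyridine ring, and it belongs to a four-membered carbon ring. C4 is the ring neighbour of C8, and it holds H4, the hydrogen that moves. Which bonds must change? H4-O2 forms, H4-C4 breaks and C8-Se1 breaks. Read the two sides against each other and you also see that C4-C8 gains double-bond character and Se1-O2 drops to a single bond. As drawn, from left to right, this step is a selenoxide syn elimination.

At the saddle point, the reacting atoms form a ring of five atoms: Se1, O2, H4, C4 and C8. That saddle point and the minima on both sides were optimised at B3LYP-D3(BJ)/def2-SVP, and each further level you meet here is a single point on those structures. Two questions are open. How high is the barrier at each level? And how far does the number differ from one level to the next?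

The level is B3LYP-D3(BJ)/def2-SVP in the gas phase, the energies are given in electronic energy and a barrier is counted from the reactant at its lowest located minimum, unless something else is named. The calculation gives a barrier that comes to 17.2 kcal/mol above the reactant at its lowest located minimum, in electronic energy at B3LYP-D3(BJ)/def2-SVP in the gas phase. What about the two sides of the reaction? Here you get a 5.3 kcal/mol reaction energy between the separate, relaxed molecules of the two sides, in electronic energy at B3LYP-D3(BJ)/def2-SVP in the gas phase.

Now take the pair of levels that share one functional and differ in basis set. The first of the pair puts the saddle point at a barrier that comes to 23.7 kcal/mol above the reactant at its lowest located minimum, in electronic energy at ωB97X-D/def2-SVP//B3LYP-D3(BJ)/def2-SVP in the gas phase. For the two sides you now have a 4.6 kcal/mol reaction energy between the separate, relaxed molecules of the two sides, in electronic energy at ωB97X-D/def2-SVP//B3LYP-D3(BJ)/def2-SVP in the gas phase. In electronic energy in the gas phase, the change from B3LYP-D3(BJ)/def2-SVP to ωB97X-D/def2-SVP//B3LYP-D3(BJ)/def2-SVP raises the barrier, counted from the reactant at its lowest located minimum, by 6.5 kcal/mol.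

What does the second of the pair say? Its saddle point stands at a barrier that comes to 26.7 kcal/mol above the reactant at its lowest located minimum, in electronic energy at ωB97X-D/def2-TZVP//B3LYP-D3(BJ)/def2-SVP in the gas phase. The two sides come to a 5.7 kcal/mol reaction energy between the separate, relaxed molecules of the two sides, in electronic energy at ωB97X-D/def2-TZVP//B3LYP-D3(BJ)/def2-SVP in the gas phase. In electronic energy in the gas phase, the change from B3LYP-D3(BJ)/def2-SVP to ωB97X-D/def2-TZVP//B3LYP-D3(BJ)/def2-SVP raises the barrier, counted from the reactant at its lowest located minimum, by 9.5 kcal/mol.

One level remains, with another functional. There you read a barrier that comes to 22.2 kcal/mol above the reactant at its lowest located minimum, in electronic energy at PBE0-D3(BJ)/def2-TZVP//B3LYP-D3(BJ)/def2-SVP in the gas phase. Its two sides stand at an 8.9 kcal/mol reaction energy between the separate, relaxed molecules of the two sides, in electronic energy at PBE0-D3(BJ)/def2-TZVP//B3LYP-D3(BJ)/def2-SVP in the gas phase. In electronic energy in the gas phase, the change from B3LYP-D3(BJ)/def2-SVP to PBE0-D3(BJ)/def2-TZVP//B3LYP-D3(BJ)/def2-SVP raises the barrier, counted from the reactant at its lowest located minimum, by 5.0 kcal/mol.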